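`CC[C:9](C(=O)OC)=[N+:1]=[N-:8].Cl[C:4]#[CH:6]`

The bonds to be made and broken among C9, N1, N8, C4 and C6 are read off the reaction as drawn: `CC[C:9](C(=O)OC)=[N+:1]=[N-:8].Cl[C:4]#[CH:6]>>CC[C@@:9]1(C(=O)OC)[N:1]=[N:8][CH:6]=[C:4]1Cl`. As drawn, from left to right, this step is a 1,3-dipolar cycloaddition of a diazo compound to an alkyne. On the left stand two molecules. The diazo compound has a chain of three atoms, C9, N1 and N8, with C9-N1 and N1-N8 drawn as double bonds; N1 carries a formal positive charge and N8 a formal negative charge. C9 bears an ethyl group and a methyl ester group, the carbonyl carbon of the ester being bonded directly to C9. The alkyne is chloroethyne: C4 and C6 are joined by a triple bond, C4 carries the chlorine atom and C6 the hydrogen atom. The right side holds one neutral molecule, a five-membered ring with the atom sequence C9, N1, N8, C6, C4. Two bonds are new: C9-C4 joins the substituted carbon of the diazo compound to the chlorine-bearing alkyne carbon, and N8-C6 joins the terminal nitrogen to the hydrogen-bearing alkyne carbon. No bond is lost outright. C9-N1 drops to a single bond, and C4-C6 drops to a double bond. In the product, C9 has four different substituents, N1, C4, the ethyl group and the ester group, and is drawn with one specified configuration. All energies are electronic energies in the gas phase; by reaction energy is meant the difference between the separate, relaxed molecules of the two sides; both levels are run on one set of geometries, from B3LYP-D3(BJ)/def2-SVP. This step's reaction energy reads -51.0 kcal/mol at B3LYP-D3(BJ)/def2-SVP and -44.8 kcal/mol at B3LYP-D3(BJ)/def2-TZVP: a shift of +6.2 kcal/mol. In this class, with 479 steps counted, the shift has its median at +5.4 kcal/mol; +4.5 kcal/mol to +7.5 kcal/mol holds eight of ten; this step, one of those counted, lies inside that span. On a further step of the class, add 5.4 kcal/mol to the value at B3LYP-D3(BJ)/def2-SVP, and the result estimates that step's reaction energy at B3LYP-D3(BJ)/def2-TZVP, with a margin of 2.1 kcal/mol, as far as that span reaches from the median; the margin is on the shift between the two levels alone, not on how accurate either level is. This step by the rule: -51.0 kcal/mol plus 5.4 kcal/mol comes to -45.6 kcal/mol; the calculation at B3LYP-D3(BJ)/def2-TZVP has -44.8 kcal/mol, 0.8 kcal/mol away, inside the margin. With the geometries unchanged, a better level, ωB97M-V/def2-TZVP, gives this step a reaction energy of -53.5 kcal/mol.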